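Look at the two molecules as they are drawn, and you will see where the groups sit. The diene is `Cl[C:5]([CH:9]=[CH2:6])=[CH2:3]`: four carbons in a row, C6, C9, C5 and C3, with a chlorine on the inner carbon C5 and methylene groups at both ends. Its partner is `O=[N+]([O-])[CH:2]=[CH2:4]`, where the nitro group sits on C2 and C4 is a plain methylene end. The product is `O=[N+]([O-])[C@H:2]1[CH2:6][CH:9]=[C:5](Cl)[CH2:3][CH2:4]1`, a ring of six carbons.

Which bonds must change to get there? Two bonds form, C6-C2 and C3-C4. C6-C9 drops to a single bond, C5-C3 drops to a single bond, and C2-C4 drops to a single bond. C9-C5 rises to a double bond, and C5 keeps its chlorine. Note which ends meet: the carbon with the nitro group, C2, joins C6, the diene end that is removed from the chlorine. At the transition state the reacting atoms form a ring of six atoms, and its shape is exo.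

Now the questions. How high is the barrier? And does that phrase stand for one number, or for several? Before you take any value down, you need a convention, and here it is: barriers are counted from the separated molecules; unless something else is named they are given in electronic energy, in the gas phase, at ωB97M-V/def2-TZVP//B3LYP-D3(BJ)/def2-SVP.

With that settled, the saddle point stands at a barrier in electronic energy above the separated molecules at ωB97M-V/def2-TZVP//B3LYP-D3(BJ)/def2-SVP in the gas phase that comes to 15.3 kcal/mol.

What do other levels make of the same geometries? Set side by side, with the saddle point and the minima on both sides kept as optimised at B3LYP-D3(BJ)/def2-SVP, the barrier in electronic energy above the separated molecules in the gas phase comes to 8.1 kcal/mol at B3LYP-D3(BJ)/def2-SVP, 11.5 kcal/mol at B3LYP-D3(BJ)/def2-TZVP, 12.3 kcal/mol at ωB97X-D/def2-SVP, 15.3 kcal/mol at ωB97X-D/def2-TZVP and 15.3 kcal/mol at ωB97M-V/def2-TZVP.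

You can also read each of these against the geometry's own level. Start with the basis set alone: in electronic energy in the gas phase, the change from B3LYP-D3(BJ)/def2-SVP to B3LYP-D3(BJ)/def2-TZVP//B3LYP-D3(BJ)/def2-SVP raises the barrier, counted from the separated molecules, by 3.3 kcal/mol. Next, the functional alone: in electronic energy in the gas phase, the change from B3LYP-D3(BJ)/def2-SVP to ωB97X-D/def2-SVP//B3LYP-D3(BJ)/def2-SVP raises the barrier, counted from the separated molecules, by 4.2 kcal/mol. And with both changed, in electronic energy in the gas phase, the change from B3LYP-D3(BJ)/def2-SVP to ωB97X-D/def2-TZVP//B3LYP-D3(BJ)/def2-SVP raises the barrier, counted from the separated molecules, by 7.2 kcal/mol.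

What is left is the medium around the molecules. Does a continuum move this saddle point? For the first of the two media, going from the gas phase to a conductor-like polarizable continuum model of toluene at B3LYP-D3(BJ)/def2-SVP, in electronic energy, moves the barrier, counted from the separated molecules, by 0.1 kcal/mol, which counts as about the same. For the second, going from the gas phase to a conductor-like polarizable continuum model of acetonitrile at B3LYP-D3(BJ)/def2-SVP, in electronic energy, moves the barrier, counted from the separated molecules, by 0.2 kcal/mol, which counts as about the same.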